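Here is today's step: `COC(=O)[c:4]1[n:11][n:8][cH:2][n:6][n:9]1.Cl[C:10]#[CH:1]>>COC(=O)[C@:4]12[N:11]=[N:8][C@H:2]([N:6]=[N:9]1)[CH:1]=[C:10]2Cl`. Two bonds have to be made, C4-C10 and C2-C1, and as drawn no bond is lost outright. What else has to change? C10-C1 goes from a triple to a double bond. C4-N9, C4-N11, N6-C2 and N8-C2 drop to single bonds, while N9-N6 and N11-N8 rise to double bonds. C4 carries the ester group and C10 the chlorine, so the new C4-C10 bond joins those two substituted carbons.

As drawn, from left to right, this step is a Diels-Alder reaction of an azine with an alkyne.

The saddle point and the minima on both sides were optimised at B3LYP-D3(BJ)/def2-SVP, and every other level here is a single point on those geometries. Two questions are open. How high is the barrier at that level, and how far does the number differ from one level to another?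

One convention before any number: unless something else is named, an energy here is an electronic energy at B3LYP-D3(BJ)/def2-SVP in the gas phase and a barrier is counted from the separated molecules. For the step as drawn, the calculation gives a barrier of 13.4 kcal/mol at B3LYP-D3(BJ)/def2-SVP in the gas phase, in electronic energy, above the separated molecules. The product side comes with a reaction energy of -46.1 kcal/mol at B3LYP-D3(BJ)/def2-SVP in the gas phase, in electronic energy, between the separate, relaxed molecules of the two sides.

Now to the single points, one functional after another. The first single point yields a barrier of 21.1 kcal/mol at B3LYP/6-31G(d)//B3LYP-D3(BJ)/def2-SVP in the gas phase, in electronic energy, above the separated molecules. For the two ends of the path it yields a reaction energy of -40.9 kcal/mol at B3LYP/6-31G(d)//B3LYP-D3(BJ)/def2-SVP in the gas phase, in electronic energy, between the separate, relaxed molecules of the two sides. How far is that barrier from the reference? With B3LYP-D3(BJ)/def2-SVP as the reference, B3LYP/6-31G(d)//B3LYP-D3(BJ)/def2-SVP gives a barrier, counted from the separated molecules, that is 7.7 kcal/mol higher, in electronic energy in the gas phase.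

The second single point brings a barrier of 12.2 kcal/mol at B3LYP-D3(BJ)/6-31G(d)//B3LYP-D3(BJ)/def2-SVP in the gas phase, in electronic energy, above the separated molecules. Its companion figure is a reaction energy of -49.5 kcal/mol at B3LYP-D3(BJ)/6-31G(d)//B3LYP-D3(BJ)/def2-SVP in the gas phase, in electronic energy, between the separate, relaxed molecules of the two sides. And the shift? With B3LYP-D3(BJ)/def2-SVP as the reference, B3LYP-D3(BJ)/6-31G(d)//B3LYP-D3(BJ)/def2-SVP gives a barrier, counted from the separated molecules, that is 1.2 kcal/mol lower, in electronic energy in the gas phase.

Now the other functional, one basis set after the other. The third single point delivers a barrier of 15.7 kcal/mol at M06-2X/6-31G(d)//B3LYP-D3(BJ)/def2-SVP in the gas phase, in electronic energy, above the separated molecules. Beside it stands a reaction energy of -49.0 kcal/mol at M06-2X/6-31G(d)//B3LYP-D3(BJ)/def2-SVP in the gas phase, in electronic energy, between the separate, relaxed molecules of the two sides. What shift is that? With B3LYP-D3(BJ)/def2-SVP as the reference, M06-2X/6-31G(d)//B3LYP-D3(BJ)/def2-SVP gives a barrier, counted from the separated molecules, that is 2.3 kcal/mol higher, in electronic energy in the gas phase.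

The fourth single point ends the series with a barrier of 16.4 kcal/mol at M06-2X/6-311+G(d,p)//B3LYP-D3(BJ)/def2-SVP in the gas phase, in electronic energy, above the separated molecules. It also carries a reaction energy of -45.9 kcal/mol at M06-2X/6-311+G(d,p)//B3LYP-D3(BJ)/def2-SVP in the gas phase, in electronic energy, between the separate, relaxed molecules of the two sides. And this shift? With B3LYP-D3(BJ)/def2-SVP as the reference, M06-2X/6-311+G(d,p)//B3LYP-D3(BJ)/def2-SVP gives a barrier, counted from the separated molecules, that is 3.0 kcal/mol higher, in electronic energy in the gas phase.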